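`N#Cc1cccc([C:3]2=[C:10](F)[C:8](=[O:4])[C:1](=[O:9])[O:7]2)c1`

The question asks us to follow the reaction below along its path, from the reactant end to the product end. The reactant is a five-membered ring with one ring oxygen and a phenyl substituent that carries a cyano group in the meta position. C3 bears that phenyl group and is bonded to the ring oxygen O7, and the ring double bond joins C3 to C10, which bears the fluorine. C8, next to C10, is a carbonyl carbon with O4. C1 is a second carbonyl carbon with O9; it stands between C8 and O7, so the two carbonyl groups are neighbours. In full, the reaction is `N#Cc1cccc([C:3]2=[C:10](F)[C:8](=[O:4])[C:1](=[O:9])[O:7]2)c1>>N#Cc1cccc([C:3]([C:10](F)=[C:8]=[O:4])=[O:7])c1.[C-:1]#[O+:9]`. As drawn, from left to right, this step is a loss of carbon monoxide from a furan-2,3-dione to an alpha-oxoketene.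

Read from the structures, two bonds break: O7-C1 and C1-C8. That frees C1 with O9 as carbon monoxide. In the same step C1-O9 rises to a triple bond, O7-C3 rises to a double bond, C10-C3 drops to a single bond and C8-C10 rises to a double bond, so C3 ends as a ketone carbon and C8 as the central carbon of the ketene unit. The fluorine stays on C10 and the phenyl group stays on C3.

Throughout, energies are given in electronic energy at B3LYP-D3(BJ)/def2-SVP in the gas phase and a barrier is counted from the minimum at the reactant end of the path, unless something else is named. Here bond orders are Wiberg bond orders in the IAO basis.

At C1, whose bonds to O7 and C8 are the ones to look at, the point at 51% of the stretch of the path in which the bonds change has an electronic energy at B3LYP-D3(BJ)/def2-SVP in the gas phase of 34.3 kcal/mol above the minimum at the reactant end of the path, with 2.16 Å for O7-C1 (bond order 0.20), 2.09 Å for C1-C8 (0.36). Where does the transition state lie? The transition state is reached at 61% of the stretch of the path in which the bonds change. How high is the barrier? The calculation gives a 34.8 kcal/mol barrier at B3LYP-D3(BJ)/def2-SVP in the gas phase, in electronic energy, above the minimum at the reactant end of the path. Beside it stands a 32.2 kcal/mol barrier at ωB97M-V/def2-TZVP//B3LYP-D3(BJ)/def2-SVP in the gas phase, in electronic energy, above the minimum at the reactant end of the path. Is this transition state early or late? Early or late is judged here by the bond orders: on average the two breaking bonds have come 79% of their way at the transition state (early under 40%, late over 60%), which makes it late; the place on the way, in per cent of the stretch, is a second measure.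

Do O7-C1 and C1-C8 break together or one after the other? Along the path C1-C8 lags behind O7-C1. In detail, O7-C1 is half changed at 23% of the stretch of the path in which the bonds change, and C1-C8 is half changed at 45% of that stretch. The path has a single stage.

The same two bonds at C1 are the ones to look at next, where the point at 99% of the stretch of the path in which the bonds change has an electronic energy at B3LYP-D3(BJ)/def2-SVP in the gas phase of 32.5 kcal/mol above the minimum at the reactant end of the path, with 2.53 Å for O7-C1 (bond order 0.06), 2.72 Å for C1-C8 (0.05). The path goes on beyond the point at 99% of that stretch: the energy there is still 5.3 kcal/mol above the minimum at the product end of the path. The step has a reaction energy of 27.2 kcal/mol at B3LYP-D3(BJ)/def2-SVP in the gas phase, in electronic energy, between the minima at the two ends of the path.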